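Four bonds are in play in `CO[C:3]1=[N:9][C@H:6](c2ccco2)[CH2:1]1>>CO[C:3](/[N:9]=[CH:6]/c1ccco1)=[CH2:1]`: C1-C6, C1-C3, N9-C6 and C3-N9. C1-C6 breaks, and with it the four-membered ring of C1, C3, N9 and C6 opens. C1-C3 rises to a double bond, N9-C6 rises to a double bond, and C3-N9 drops to a single bond. The methoxy group stays on C3 and the furan ring stays on C6, while C1 becomes the methylene end of the chain.

As drawn, from left to right, this step is a four-electron ring opening of a 1-azetine.

On which geometries do the energies rest? The saddle point and the minima on both sides were optimised at B3LYP-D3(BJ)/def2-SVP, and every other level named below is a single point on those geometries. Energies are given in electronic energy at B3LYP-D3(BJ)/def2-SVP in the gas phase, unless something else is named, and a barrier is counted from the reactant at its lowest located minimum.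

How far does the barrier differ when these geometries are taken to other levels, and which way does each change go? Start with a change of basis set alone. In electronic energy in the gas phase, the change from B3LYP-D3(BJ)/def2-SVP to B3LYP-D3(BJ)/6-31G(d)//B3LYP-D3(BJ)/def2-SVP moves the barrier, counted from the reactant at its lowest located minimum, by 0.4 kcal/mol, which counts as about the same. The next level keeps that basis set and brings in another functional: in electronic energy in the gas phase, the change from B3LYP-D3(BJ)/def2-SVP to M06-2X/6-31G(d)//B3LYP-D3(BJ)/def2-SVP raises the barrier, counted from the reactant at its lowest located minimum, by 6.2 kcal/mol. The third level returns to the basis set of the geometry's own level, with yet another functional: in electronic energy in the gas phase, the change from B3LYP-D3(BJ)/def2-SVP to ωB97X-D/def2-SVP//B3LYP-D3(BJ)/def2-SVP raises the barrier, counted from the reactant at its lowest located minimum, by 7.3 kcal/mol.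

With the shifts settled, how high does the barrier stand at each level? Taken in the same order, beginning at the geometry's own level, the barrier in electronic energy above the reactant at its lowest located minimum in the gas phase, always with the saddle point and the minima on both sides as optimised at B3LYP-D3(BJ)/def2-SVP, comes to 27.4 kcal/mol at B3LYP-D3(BJ)/def2-SVP, 27.8 kcal/mol at B3LYP-D3(BJ)/6-31G(d), 33.6 kcal/mol at M06-2X/6-31G(d) and 34.6 kcal/mol at ωB97X-D/def2-SVP.

One question remains: how do the two sides of the step compare in energy at these levels, from the ring `COC1=N[C@H](c2ccco2)C1` to the open chain `C=C(/N=C/c1ccco1)OC`? At the geometry's own level, the calculation has a reaction energy of -6.5 kcal/mol in electronic energy between the separate, relaxed molecules of the two sides at B3LYP-D3(BJ)/def2-SVP in the gas phase. With the change of basis set, the step shows a reaction energy of -5.0 kcal/mol in electronic energy between the separate, relaxed molecules of the two sides at B3LYP-D3(BJ)/6-31G(d)//B3LYP-D3(BJ)/def2-SVP in the gas phase. The next level gives a reaction energy of -0.1 kcal/mol in electronic energy between the separate, relaxed molecules of the two sides at M06-2X/6-31G(d)//B3LYP-D3(BJ)/def2-SVP in the gas phase. And the third level has a reaction energy of 1.4 kcal/mol in electronic energy between the separate, relaxed molecules of the two sides at ωB97X-D/def2-SVP//B3LYP-D3(BJ)/def2-SVP in the gas phase.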